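Question: for the loss of methane from `[H]/N=C(/C)N(O)C(=C)C`, how high is the barrier, how long are the breaking bonds at the saddle point, and where on the path does that saddle point lie?

The forecaster thought at once of a fragmentation through a small ring. The labelled reaction is `[H]/N=C(/C)[N:6]([OH:5])[C:9](=C)[CH3:2]>>[H]/N=C(/C)[N+:6]([O-:5])=[C:9]=C.[CH4:2]`. As drawn, the hydroxyl hydrogen H5 leaves O5 and goes to the methyl carbon C2. C2-H5 forms, O5-H5 breaks, and C2-C9 breaks. The atoms H5, O5, N6, C9 and C2 make up a ring of five atoms at the transition state. The products are methane, `C`, and `[H]/N=C(/C)[N+:6]([O-:5])=[C:9]=C`, in which N6 carries a formal positive charge and O5 a formal negative one.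

The forecaster reasoned that cutting a single bond between the methyl carbon and an alkenyl carbon should be costly. It reasoned that the methyl carbon would have no drive of its own to accept a hydrogen. In the forecaster's view the ring of five would force a bent hydrogen transfer. The forecaster judged that the groups on N6 could ease the cost only slightly. From these points the forecaster concluded that the barrier would be a high one. The forecaster assumed that a step ruled by bond breaking should have a late transition state. It therefore expected the carbon-carbon bond to be largely broken there, and it expected the oxygen-hydrogen bond to be well stretched.

Now the calculation, beginning with geometry. The two breaking bonds start from C2-C9 at 1.51 Å at the reactant end of the path and O5-H5 at 0.97 Å. The saddle point shows C2-H5 at 1.32 Å and C2-C9 at 2.17 Å and O5-H5 at 1.31 Å at the transition state. It has a single imaginary frequency of 1370i cm-1. How far has each bond changed? A convention comes in here: by bond order is meant the Wiberg bond order in the IAO basis, by charge the IAO charge, at B3LYP-D3(BJ)/def2-SVP. For the carbon-carbon bond, C2-C9 has made 65% of its change in bond order at the transition state. For the hydrogen on its way, O5-H5 and C2-H5 are about equally far along at the transition state. Over the whole set, on average the three forming and breaking bonds stand at 58% of their change in bond order at the transition state. As for the course of the reaction, the path runs in one stage.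

The energies need their convention too: unless something else is named, an energy here is an electronic energy at ωB97M-V/def2-TZVP on geometries from B3LYP-D3(BJ)/def2-SVP in the gas phase, and a barrier is counted from the minimum at the reactant end of the path. The calculation gives a barrier of 77.3 kcal/mol in electronic energy above the minimum at the reactant end of the path at ωB97M-V/def2-TZVP//B3LYP-D3(BJ)/def2-SVP in the gas phase. Across the methods, the same saddle point gives a barrier in electronic energy above the minimum at the reactant end of the path in the gas phase of 73.4 kcal/mol at B3LYP-D3(BJ)/def2-SVP, 78.4 kcal/mol at M06-2X/def2-TZVP and 77.3 kcal/mol at ωB97M-V/def2-TZVP. For the two ends of the path the calculation gives a reaction energy of 45.9 kcal/mol in electronic energy between the minima at the two ends of the path at ωB97M-V/def2-TZVP//B3LYP-D3(BJ)/def2-SVP in the gas phase.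

The verdicts follow, item by item. On the carbon-carbon distance: the blind forecast of 2.15 Å for C2-C9 at the transition state came out 0.02 Å too short, which counts as a hit. On the oxygen-hydrogen distance: the forecast of 1.35 Å for O5-H5 came out 0.04 Å too long, which counts as a hit. On the position of the saddle point: the blind forecast that the transition state would be late does not hold: the saddle point is central. On the barrier: the blind forecast of 56.0 kcal/mol for the barrier in electronic energy above the minimum at the reactant end of the path at ωB97M-V/def2-TZVP//B3LYP-D3(BJ)/def2-SVP in the gas phase came out 21.3 kcal/mol too low.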